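`C/[N+:6]([CH2-:1])=[CH:5]\[C:4](C)=O.C[C:8]#[C:7]c1ccoc1`

An acetyl group sits on C5 of the ylide `[CH2-:1]/[N+:6](C)=[CH:5]/[C:4](C)=O`, a methyl group sits on N6, and C1 is a bare methylene end. Facing it stands an alkyne whose C8 bears a methyl group and whose C7 bears the group that varies. The whole change, drawn for the 3-furyl member, is `C/[N+:6]([CH2-:1])=[CH:5]\[C:4](C)=O.C[C:8]#[C:7]c1ccoc1>>C[N:6]1[CH2:1][C:8](C)=[C:7](c2ccoc2)[C@H:5]1[C:4](C)=O`. Two bonds form, C5-C7 and C1-C8; C5-N6, drawn double in the ylide, is drawn single in the product; and C7-C8, drawn triple in the alkyne, is drawn double in the product. The product is a five-membered ring with one nitrogen atom.

The five alkynes differ at C7 alone, the atom that takes up the new bond to C5. Three of them carry a five-membered ring joined through a ring carbon. In the 3-furyl member `C[C:8]#[C:7]c1ccoc1` that carbon is one atom removed from the ring oxygen, in the 2-furyl member `C[C:8]#[C:7]c1ccco1` it is bonded to the ring oxygen, and in the oxazol-2-yl member `C[C:8]#[C:7]c1ncco1` it is bonded to both the ring oxygen and the ring nitrogen. The other two place a saturated carbon on C7: in the cyanomethyl member `CC#CCC#N` that carbon bears a cyano group, and in the difluoromethyl member `CC#CC(F)F` it bears two fluorine atoms.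

From these structures the forecaster reasoned that the ylide would act as the nucleophilic partner, and that the barrier would fall as the alkyne became a better acceptor. The forecaster argued that the oxazol-2-yl group would combine inductive withdrawal with conjugation and would give the lowest barrier. The difluoromethyl group was expected to pull strongly by induction alone and to come second. The forecaster thought that the 2-furyl ring would polarize well toward the reacting carbon and would come third. The 3-furyl ring was expected to conjugate less effectively and to come fourth. The forecaster judged that the cyanomethyl group would have the highest barrier, with a weak inductive pull through a saturated carbon and no conjugation.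

The setting, unless another is named: electronic energy, ωB97M-V/def2-TZVP//B3LYP-D3(BJ)/def2-SVP, the gas phase, with a barrier measured from the complex of the two partners.

Now the barriers. The blind forecast that the barriers would rise in the order the oxazol-2-yl member, the difluoromethyl member, the 2-furyl member, the 3-furyl member and the cyanomethyl member holds as far as the calculation tells them apart: in rising order of the barrier in electronic energy above the complex of the two partners at ωB97M-V/def2-TZVP//B3LYP-D3(BJ)/def2-SVP in the gas phase: the difluoromethyl member, 9.8 kcal/mol, and the oxazol-2-yl member, 9.9 kcal/mol, about the same; the 2-furyl member, 11.4 kcal/mol, and the 3-furyl member, 11.6 kcal/mol, about the same; the cyanomethyl member, 13.1 kcal/mol. The five members span a range of 3.3 kcal/mol between the lowest and the highest value of the barrier in electronic energy above the complex of the two partners at ωB97M-V/def2-TZVP//B3LYP-D3(BJ)/def2-SVP in the gas phase in the series.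

Now the reaction energies of the five members. In rising order of the reaction energy in electronic energy between the minima at the two ends of the path at ωB97M-V/def2-TZVP//B3LYP-D3(BJ)/def2-SVP in the gas phase: the oxazol-2-yl member, -69.6 kcal/mol; the 2-furyl member, -66.6 kcal/mol, and the difluoromethyl member, -65.9 kcal/mol, about the same; the 3-furyl member, -64.7 kcal/mol, and the cyanomethyl member, -64.5 kcal/mol, about the same. Does the reaction energy go along with the barrier here?

Among the five members, in every pair that differs in both, the lower barrier in electronic energy above the complex of the two partners at ωB97M-V/def2-TZVP//B3LYP-D3(BJ)/def2-SVP in the gas phase goes with the lower reaction energy between the minima at the two ends of the path; in two further pairs the barrier differs though the reaction energy does not.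

Then comes the forming bond C5-C7 at the transition state. In rising order of the length of C5-C7 at the transition state: the cyanomethyl member, 2.51 Å, and the difluoromethyl member, 2.52 Å, about the same; the 2-furyl member, 2.66 Å, and the 3-furyl member, 2.66 Å, and the oxazol-2-yl member, 2.67 Å, about the same. Does that distance go along with the barrier?

Among the five members, in three of the five pairs that differ in both, the lower barrier in electronic energy above the complex of the two partners at ωB97M-V/def2-TZVP//B3LYP-D3(BJ)/def2-SVP in the gas phase goes with the longer C5-C7 distance at the transition state, in the other two with the shorter: the two do not go one way together; in three further pairs the barrier differs though that distance does not.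

The bond orders are of Wiberg's kind, in the IAO basis, at B3LYP-D3(BJ)/def2-SVP. On the position of the saddle point along the path, the transition state is early in all five members. For the two forming bonds, take the oxazol-2-yl member: C5-C7 has made 14% of its change in bond order at the transition state of the oxazol-2-yl member, and C1-C8 has made 29% of its change in bond order. Beside it stands the cyanomethyl member: C5-C7 has made 21% of its change in bond order at the transition state of the cyanomethyl member, and C1-C8 has made 28% of its change in bond order. How evenly do the two forming bonds change across the series? In rising order of the synchronicity at the transition state: the oxazol-2-yl member, 0.66, and the 2-furyl member, 0.69, and the 3-furyl member, 0.69, about the same; the difluoromethyl member, 0.85, and the cyanomethyl member, 0.86, about the same.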